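`CC(=O)[N-:7]/[N+:5](C)=[N:2]/C.C/[CH:8]=[CH:1]/OC(F)(F)F>>CC(=O)[N:7]1[N:5](C)[N:2](C)[C@H:8](C)[C@H:1]1OC(F)(F)F`

`CC(=O)[N-:7]/[N+:5](C)=[N:2]/C.CO/[CH:1]=[CH:8]/C>>CO[C@@H:1]1[N:7](C(C)=O)[N:5](C)[N:2](C)[C@H:8]1C`

As drawn, from left to right, either reaction is a 1,3-dipolar cycloaddition of an azimine to an alkene.

Both members use one and the same azimine, a chain of three nitrogen atoms. N7 carries an acetyl group and the formal negative charge, N5 in the middle carries a methyl group and the formal positive charge, and N2 carries a methyl group and stands double-bonded to N5. The partner in each case is an open-chain alkene with the double bond C8-C1: C8 bears a methyl group and one hydrogen, and C1 bears one hydrogen and a group linked through oxygen. In the trifluoromethoxy member and the methoxy member alike, two new bonds form, N2-C8 and N7-C1, joining the ends of the azimine chain to the two alkene carbons. No bond breaks. N2-N5 drops to a single bond, and C8-C1 drops to a single bond. The one group that is changed sits on C1, an atom that takes part in a new bond: the trifluoromethoxy member has the trifluoromethoxy group there, the methoxy member the methoxy group. The oxygen of this group is bonded directly to C1, and the three fluorine atoms of the trifluoromethoxy group stand on the carbon beyond that oxygen, where the methoxy group has three hydrogen atoms. Each product is a neutral, saturated ring of five atoms, N7, N5, N2, C8 and C1, with the acetyl group on N7, methyl groups on N5, N2 and C8, and the varied group on C1.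

Two barriers that lie 1.0 kcal/mol or less apart count as too close to call; all barriers here are electronic energies in the gas phase; the geometries come from B3LYP-D3(BJ)/def2-SVP for both levels; the zero of both barriers is the separated molecules.

The trifluoromethoxy member comes to a barrier of 9.5 kcal/mol at M06-2X/def2-TZVP, the methoxy member to one of 8.1 kcal/mol: the methoxy member has the lower barrier, by 1.4 kcal/mol.

The trifluoromethoxy member's barrier stands at 8.0 kcal/mol and the methoxy member's at 6.7 kcal/mol at ωB97M-V/def2-TZVP, a gap of 1.3 kcal/mol with the methoxy member as the lower.

The trifluoromethoxy member's barrier moves by -1.5 kcal/mol from M06-2X/def2-TZVP to ωB97M-V/def2-TZVP, the methoxy member's by -1.4 kcal/mol; with its sign, as the methoxy member's barrier less the trifluoromethoxy member's, the gap reads -1.4 kcal/mol and then -1.3 kcal/mol: a move of 0.1 kcal/mol.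

Across 210 counted pairs of 168 reactions in this class, the same change of level moves a barrier by 0.5 kcal/mol in the median and a pair's gap by 0.2 kcal/mol, sizes without sign; eight of ten gaps move by 0.5 kcal/mol or less; 139 of the pairs have a gap that is called at M06-2X/def2-TZVP: at ωB97M-V/def2-TZVP the order is kept in 128 of these, turned round in none and too close to call in 11; this pair is one of those counted.

For a further pair of this class, the gap at ωB97M-V/def2-TZVP is estimated as the gap at M06-2X/def2-TZVP, plus or minus 0.5 kcal/mol in eight cases of ten; a single barrier is another matter: its median move, 0.5 kcal/mol, is at least twice the gap's, 0.2 kcal/mol; how true either level is lies outside these numbers.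

Here the gap moves by 0.1 kcal/mol, which is within the allowance of 0.5 kcal/mol; the order of the two holds, with the methoxy member the lower at M06-2X/def2-TZVP as at ωB97M-V/def2-TZVP.

How often such an estimate holds was counted on some computed cases of the class; for further cases it may hold less often.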